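When `C=C/[CH:6]=[N+:4](/C)[CH2-:9]` meets `C[C:2]#[C:5]c1ccco1`, which end of the triple bond goes to which end of the chain, and can the calculation separate the two pairings?

Good question, and it pays to read the two structures slowly. The molecule with the charges holds a chain of three atoms: C6, N4 and C9. C6 carries a vinyl group, N4 carries a methyl group and the formal positive charge, and C9 is a methylene end with the formal negative charge. The other molecule holds the triple bond C2-C5, with a methyl group on C2 and a furan ring on C5. Each end of the chain needs a carbon of the triple bond, and there are two ways to hand them out.

Path 1 is `C=C/[CH:6]=[N+:4](/C)[CH2-:9].C[C:2]#[C:5]c1ccco1>>C=C[C@@H:6]1[N:4](C)[CH2:9][C:5](c2ccco2)=[C:2]1C`. Here C6-C2 and C9-C5 form. The carbon with the methyl group ends up bonded to C6, and the carbon with the furan ring ends up bonded to C9.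

Path 2 is `C=C/[CH:6]=[N+:4](/C)[CH2-:9].C[C:2]#[C:5]c1ccco1>>C=C[C@H:6]1[N:4](C)[CH2:9][C:2](C)=[C:5]1c1ccco1`. Here C6-C5 and C9-C2 form. The furan ring now stands on the carbon next to C6, and the methyl group stands on the carbon next to C9. Each product is a ring of five atoms, C6, N4, C9 and the two carbons of the old triple bond, with C2-C5 drawn as a double bond. On both paths C6-N4 drops to a single bond.

One convention comes in here: the bond orders are of Wiberg's kind, in the IAO basis and the charges are IAO charges, at B3LYP-D3(BJ)/def2-SVP. Now we can put the open questions. How far has each new bond come at each transition state? What barrier does each path have? And what tells the two saddle points apart?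

At the transition state of each path, the reacting atoms form a ring of five atoms. Take path 1 to begin with. Its saddle point shows lengths of 2.60 Å for C6-C2 and 2.39 Å for C9-C5 at the transition state of path 1. Now turn to path 2, with the other pairing. Its saddle point shows lengths of 2.84 Å for C6-C5 and 2.28 Å for C9-C2 at the transition state of path 2.

Next come the energies, and we need their convention: the level is ωB97M-V/def2-TZVP//B3LYP-D3(BJ)/def2-SVP in the gas phase, the energies are given in electronic energy and a barrier is counted from the separated molecules, unless something else is named. Set the two paths side by side, and the barrier in electronic energy above the separated molecules at ωB97M-V/def2-TZVP//B3LYP-D3(BJ)/def2-SVP in the gas phase on path 2, 1.0 kcal/mol, and that on path 1, 0.4 kcal/mol, are about the same. Put as a gap, the barrier in electronic energy above the separated molecules at ωB97M-V/def2-TZVP//B3LYP-D3(BJ)/def2-SVP in the gas phase of path 1 and that of path 2 lie 0.6 kcal/mol apart, which counts as about the same. For the verdict, path 1 and path 2 lie too close to name a winner.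

Now look at the two saddle points one question at a time. Where do these structures stand along their paths? The transition state is early in both paths. Which new bond has come further on path 2? C9-C2 is further along than C6-C5 at the transition state of path 2.

What about the charges at the two ends of the chain? The charge on C6 at the transition state of path 1, -0.14 e, is more negative than that at the transition state of path 2, -0.11 e. At the methylene end, the charge on C9 at the transition state of path 2, -0.27 e, and that at the transition state of path 1, -0.26 e, are about the same.

The carbons of the old triple bond come next. Path 1 shows -0.05 e on C2 at the transition state of path 1 and -0.12 e on C5. Path 2 shows -0.04 e on C2 at the transition state of path 2 and -0.11 e on C5.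

What of the two products? Comparing the two ring products with the starting molecules, the reaction energy in electronic energy between the separate, relaxed molecules of the two sides at ωB97M-V/def2-TZVP//B3LYP-D3(BJ)/def2-SVP in the gas phase on path 2, -82.7 kcal/mol, and that on path 1, -83.3 kcal/mol, are about the same.

One further pair of barriers remains for you to weigh beside the pair above: the barrier in electronic energy above the separated molecules at B3LYP-D3(BJ)/def2-SVP in the gas phase on path 2, -3.5 kcal/mol, is lower than that on path 1, -2.2 kcal/mol.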